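On the page stands `C/[CH:2]=[CH:4]/[CH:6]=[CH2:7].C/[N:5]=[CH:8]/c1ccoc1>>C[C@@H:2]1[CH:4]=[CH:6][CH2:7][N:5](C)[C@H:8]1c1ccoc1`. The forecaster judged that neither the nitrogen nor the carbon of the imine carried an activating acceptor. It reasoned that a methyl group on nitrogen and a mildly electron-rich furyl ring on carbon would leave the imine unactivated. A simple alkyl-substituted diene should then meet that imine in a poor electronic match.

The step drawn here, read from left to right, is a hetero-Diels-Alder reaction of a diene with a heterodienophile. Partner A is `[CH2:7]=[CH:6]/[CH:4]=[CH:2]/C`, which bears C2, C4, C6 and C7, and partner B is `C/[N:5]=[CH:8]/c1ccoc1`, which bears N5 and C8. Two bonds form, C2-C8 and C7-N5, and the new six-membered ring holds C2, C4, C6, C7, N5 and C8. C2-C4 drops to a single bond, C6-C7 drops to a single bond, C8-N5 drops to a single bond and C4-C6 rises to a double bond. In the product C2 bears a methyl group, N5 bears a methyl group and C8 bears the furan ring.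

The forecaster reasoned that the poor match would carry an electronic cost. It expected the joining of two molecules into one ordered ring to add an entropy cost to the free energy barrier. It expected a barrier built from both costs. The forecaster reasoned that C8 would be the electrophilic end of the imine. It expected the methyl group on C2 to make C2 slightly more nucleophilic, which is probably mistaken, since such a methyl group usually makes the far end of the diene, here C7, the more nucleophilic end. The forecaster concluded that C2-C8 should be the further advanced of the forming bonds. It thought that the nitrogen lone pair and its methyl group would make the approach of C7 to N5 reluctant, and it expected C7-N5 to be the longer forming bond. The forecaster pictured both bonds as comparably advanced, and it concluded that the transition state would sit midway along the path.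

What do the frontier orbitals of the separated partners look like? Partner A places the HOMO of partner A at -6.2 eV at B3LYP-D3(BJ)/def2-SVP and the LUMO of partner A at -0.8 eV at B3LYP-D3(BJ)/def2-SVP. Partner B places the HOMO of partner B at -6.4 eV at B3LYP-D3(BJ)/def2-SVP and the LUMO of partner B at -0.9 eV at B3LYP-D3(BJ)/def2-SVP. The gap from the HOMO of partner A to the LUMO of partner B at B3LYP-D3(BJ)/def2-SVP, 5.3 eV, is smaller than the gap from the HOMO of partner B to the LUMO of partner A at B3LYP-D3(BJ)/def2-SVP, 5.6 eV.

Now the energy of the step. Energies are given in free energy (harmonic, 1 M) at PBE0-D3(BJ)/def2-SVP//B3LYP-D3(BJ)/def2-SVP in the gas phase and a barrier is counted from the separated molecules, unless something else is named. At the saddle point the reacting atoms form a ring of six atoms, and the shape is exo. This structure carries a single imaginary frequency of 462i cm-1. The calculation assigns an electronic distortion energy of partner A of 20.5 kcal/mol at B3LYP-D3(BJ)/def2-SVP in the gas phase. Partner B needs an electronic distortion energy of partner B of 5.6 kcal/mol at B3LYP-D3(BJ)/def2-SVP in the gas phase. Against these stands an electronic interaction energy of -8.4 kcal/mol between the two distorted partners at the transition state at B3LYP-D3(BJ)/def2-SVP in the gas phase. The 20.5 kcal/mol of electronic energy to distort partner A, the 5.6 kcal/mol of electronic energy to distort partner B and the electronic interaction energy of -8.4 kcal/mol between them add up to the barrier of 17.7 kcal/mol in electronic energy above the separated molecules at B3LYP-D3(BJ)/def2-SVP in the gas phase. In the calculation the step has a barrier that comes to 29.1 kcal/mol in free energy (harmonic, 1 M) above the separated molecules at PBE0-D3(BJ)/def2-SVP//B3LYP-D3(BJ)/def2-SVP in the gas phase. The blind forecast of 34.0 kcal/mol for the barrier in free energy (harmonic, 1 M) above the separated molecules at PBE0-D3(BJ)/def2-SVP//B3LYP-D3(BJ)/def2-SVP in the gas phase turned out 4.9 kcal/mol too high. The whole step comes with a reaction energy that comes to -20.4 kcal/mol in free energy (harmonic, 1 M) between the separate, relaxed molecules of the two sides at PBE0-D3(BJ)/def2-SVP//B3LYP-D3(BJ)/def2-SVP in the gas phase.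

How far apart are the reacting atoms at the saddle point? The optimised structure has C2-C8 measuring 2.66 Å at the transition state. The forecast of 2.18 Å for C2-C8 turned out 0.48 Å too short. The second new bond appears as C7-N5 measuring 1.82 Å. The forecast of 2.40 Å for C7-N5 turned out 0.58 Å too long. In the finished ring the computed geometry places C2-C8 measuring 1.55 Å at the product end of the path and C7-N5 measuring 1.45 Å.

How far have the bonds come? By bond order is meant the Wiberg bond order in the IAO basis, by charge the IAO charge, at B3LYP-D3(BJ)/def2-SVP. The two new bonds appear as C2-C8 with a bond order of 0.20 at the transition state and C7-N5 with a bond order of 0.57. The diene chain shows C2-C4 with a bond order of 1.58, C4-C6 with a bond order of 1.34 and C6-C7 with a bond order of 1.34. The former imine unit has C8-N5 with a bond order of 1.49. C2-C8 stands at 20% of its change in bond order, and C7-N5 stands at 56% of its change in bond order. The forecast that C2-C8 would be the further advanced does not hold: C7-N5 leads. The bonds are also less evenly advanced than the forecaster pictured. On average the two forming bonds stand at 38% of their change in bond order. The blind forecast that the transition state would be central does not hold: the saddle point is early. On the same geometries the more reliable ωB97M-V/def2-TZVP gives this step an electronic barrier of 25.3 kcal/mol. For steps of this kind ωB97M-V/def2-TZVP puts the reaction energy about 7 kcal/mol higher than PBE0-D3(BJ)/def2-SVP does, which would make it about -13 kcal/mol in free energy for this step.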